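In `C[C@@H:8]1[O:3][CH:2]=[C:6]1[N+](=O)[O-]` a nitro group stands on C6, one of the two carbons of the ring double bond, and a methyl group stands on C8, the saturated ring carbon, which also carries one hydrogen and is the stereocentre of the molecule. The other alkene carbon, C2, carries one hydrogen. The step as drawn leads to `C/[CH:8]=[C:6](\[N+](=O)[O-])[CH:2]=[O:3]`. As drawn, from left to right, this step is a four-electron ring opening of a 2H-oxete.

The reactant has a four-membered ring of one oxygen and three carbons, running C8, O3, C2, C6 and back to C8. O3 is bonded to the saturated carbon C8 and to the alkene carbon C2. C6 is bonded to both of the other ring carbons and to the nitrogen of the nitro group. That nitrogen bears a formal positive charge and one of its oxygens a formal negative charge, on both sides of the arrow alike. One bond breaks, O3-C8, and that opens the ring. O3-C2 rises to a double bond. C6-C8 rises to a double bond. C2-C6 drops to a single bond. The product is an open chain in which C2 is an aldehyde carbon with O3 as its carbonyl oxygen, and C6 bears the nitro group, the aldehyde carbon and the new double bond to C8. C8 keeps its methyl group and its hydrogen and is now an alkene carbon. As drawn, the methyl group and the nitro group stand on the same side of that double bond, with the aldehyde carbon on the opposite side.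

Geometries from B3LYP-D3(BJ)/def2-SVP; on them electronic energies in the gas phase, barriers from the reactant at its lowest located minimum. This step's barrier is 19.0 kcal/mol at B3LYP-D3(BJ)/def2-SVP and 17.6 kcal/mol at B3LYP-D3(BJ)/def2-TZVP: it moves by -1.4 kcal/mol. For that change the class's median is -1.8 kcal/mol over 206 steps computed alike; eight of ten lie between -2.4 kcal/mol and -1.3 kcal/mol; this step lies inside that span. The barrier at B3LYP-D3(BJ)/def2-SVP with the class's median added came within 0.6 kcal/mol of the barrier at B3LYP-D3(BJ)/def2-TZVP in eight of ten or more of these steps: allow for as much on a next step of the class. This step's own sum, 17.2 kcal/mol, misses its barrier at B3LYP-D3(BJ)/def2-TZVP by 0.4 kcal/mol: within the allowance.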